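`COC[C@]1(C(=O)OC)C[C@H:9]2[CH:6]=[N:3][C@@H:5]1[N:7]=[N:2]2`

Next to the reacting carbons C5 and C9 stand a quaternary carbon and a methylene carbon, in the reaction as drawn: `COC[C@]1(C(=O)OC)C[C@H:9]2[CH:6]=[N:3][C@@H:5]1[N:7]=[N:2]2>>COC[C@]1(C(=O)OC)C[CH:9]=[CH:6][N:3]=[CH:5]1.[N:2]#[N:7]`. The step drawn here, read from left to right, is a retro-Diels-Alder loss of dinitrogen from the bicyclic adduct of an azine and an alkene. The reactant `COC[C@]1(C(=O)OC)C[C@H:9]2[CH:6]=[N:3][C@@H:5]1[N:7]=[N:2]2` has C5 and C9 as its two bridgeheads, each bearing one hydrogen, and three bridges of two atoms join them, which makes each of its rings six-membered. In the first bridge, N7 is bonded to C5 and N2 to C9, with a double bond between the two nitrogens. In the second, N3 is bonded to C5 and C6 to C9, with C6 and N3 doubly bonded and C6 carrying one hydrogen. The third bridge is saturated: its quaternary carbon is bonded to C5 and carries a methyl ester group and a methoxymethyl group, and its methylene carbon is bonded to C9. Two bonds break, C9-N2 and N7-C5, and the nitrogen bridge departs as dinitrogen, `[N:2]#[N:7]`, in which N2-N7 rises to a triple bond. The remaining atoms form the single six-membered ring of `COC[C@@]1(C(=O)OC)[CH:5]=[N:3][CH:6]=[CH:9]C1`. In this ring C9-C6 rises to a double bond, C5-N3 rises to a double bond, and N3-C6 drops to a single bond. C5 now bears its hydrogen, the quaternary carbon and N3, and C9 bears its hydrogen, the methylene carbon and C6. On geometries from B3LYP-D3(BJ)/def2-SVP throughout: electronic energies in the gas phase, with barriers from the reactant at its lowest located minimum. Between B3LYP/def2-SVP and B3LYP-D3(BJ)/def2-SVP this step's barrier moves by -1.1 kcal/mol: from 10.6 kcal/mol to 9.5 kcal/mol. In its class, 376 steps computed alike, the same change comes to +0.3 kcal/mol in the median and to between +0.1 kcal/mol and +0.6 kcal/mol in eight of ten: this step lies under the lower end of that span. In the median the class hardly moves, by +0.3 kcal/mol: what matters is the allowance; for a next step of this class computed alike, add the class's median to its barrier at B3LYP/def2-SVP and allow 0.3 kcal/mol either way for the barrier at B3LYP-D3(BJ)/def2-SVP: in the class itself that held for eight of ten or more of the steps. 1.1 kcal/mol is this step's miss with nothing added, 1.4 kcal/mol its miss with the median added (10.6 kcal/mol gives 10.9 kcal/mol, against 9.5 kcal/mol at B3LYP-D3(BJ)/def2-SVP); the second is outside the allowance; on this step the median added makes the miss larger, not smaller. This step is itself among the 376 steps counted.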